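Notes to self on one step, drawn with its reacting atoms labelled: `CC[C:5]#[N+:8][CH2-:6].C[C:3]#[C:4]CC#N>>CC[C:5]1=[N:8][CH2:6][C:3](C)=[C:4]1CC#N`.

The forecaster's first thought was that the terminal carbon C6 should be strongly nucleophilic and that C5, with its ethyl group, should be the electrophilic end.

As drawn, from left to right, this step is a 1,3-dipolar cycloaddition of a nitrile ylide to an alkyne.

Partner A is `[CH2-:6][N+:8]#[C:5]CC`, which bears C5, C6 and N8, and partner B is `C[C:3]#[C:4]CC#N`, which bears C3 and C4.

Reading the drawing: C5 carries the ethyl group, N8 carries the formal positive charge and C6 carries the formal negative one. On the other side, C3 carries a methyl group and C4 carries the cyanomethyl group. C5-C4 and C6-C3 are the two bonds that form. The product as drawn holds a five-membered ring with a carbon-nitrogen double bond and a carbon-carbon double bond in it.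

The forecaster reasoned that the filled frontier orbital of partner A would lie very high and that donation into partner B would govern the step. The forecaster judged the triple bond of partner B to be only weakly activated. The forecaster reasoned that the cyano group would act only inductively across the methylene and that the methyl group on C3 would donate mildly. The forecaster argued that attack of C6 at C3 would put developing negative character on C4, where the cyanomethyl group should stabilise it. From this one would expect a shorter C6-C3 distance than C5-C4 distance at the saddle point. The forecaster expected an early transition state because the dipole should be very reactive and the cycloaddition strongly exothermic. The forecaster reasoned that the missing conjugating activation and the alkyl groups at both alkyne termini would add to the barrier.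

Now the optimised saddle point. The optimised transition state has a C5-C4 distance of 2.46 Å at the transition state. The forecast of 2.55 Å for C5-C4 is 0.09 Å longer than the calculated value and counts as a hit. The same structure has a C6-C3 distance of 2.48 Å. The forecast of 2.20 Å for C6-C3 is 0.28 Å shorter than the calculated value. For scale, the end of the path has a C5-C4 distance of 1.49 Å at the product end of the path and a C6-C3 distance of 1.51 Å.

Bond orders are the next thing to look at. The charges are IAO charges and the bond orders are of Wiberg's kind, in the IAO basis, at B3LYP-D3(BJ)/def2-SVP. The two new bonds stand with a C5-C4 bond order of 0.20 at the transition state and a C6-C3 bond order of 0.20. Two bonds already present in the reactants have a C4-C3 bond order of 2.57 and a C6-N8 bond order of 1.46. In terms of progress, C5-C4 has made 19% of its change in bond order, and C6-C3 has made 20% of its change in bond order. At the transition state, C6-C3 and C5-C4 are about equally far along, with a synchronicity of 0.97 at the transition state. On average the two forming bonds stand at 20% of their change in bond order at the transition state. The blind forecast that the transition state would be early holds: the saddle point is early.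

Now the energy side. Energies are given in electronic energy at ωB97M-V/def2-TZVP//B3LYP-D3(BJ)/def2-SVP in the gas phase and a barrier is counted from the separated molecules, unless something else is named. From end to end, the step has a -97.7 kcal/mol reaction energy at ωB97M-V/def2-TZVP//B3LYP-D3(BJ)/def2-SVP in the gas phase, in electronic energy, between the separate, relaxed molecules of the two sides.

On the frontier orbitals, the calculation has the HOMO of partner A at -5.3 eV at B3LYP-D3(BJ)/def2-SVP and the LUMO of partner B at 0.3 eV at B3LYP-D3(BJ)/def2-SVP. The gap from the HOMO of partner B to the LUMO of partner A at B3LYP-D3(BJ)/def2-SVP, 7.4 eV, is larger than the gap from the HOMO of partner A to the LUMO of partner B at B3LYP-D3(BJ)/def2-SVP, 5.6 eV.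

Next, what it takes to bend the two partners into their saddle-point shapes. The electronic distortion energy of partner A at B3LYP-D3(BJ)/def2-SVP in the gas phase, 9.6 kcal/mol, and that of partner B, 9.5 kcal/mol, are about the same. Set against this stands an electronic interaction energy of -14.9 kcal/mol between the two distorted partners at the transition state at B3LYP-D3(BJ)/def2-SVP in the gas phase. The 9.6 kcal/mol of electronic energy to distort partner A, the 9.5 kcal/mol of electronic energy to distort partner B and the electronic interaction energy of -14.9 kcal/mol between them add up to the barrier of 4.2 kcal/mol in electronic energy above the separated molecules at B3LYP-D3(BJ)/def2-SVP in the gas phase.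

The climb on the convention of these notes comes out as a barrier of 7.0 kcal/mol at ωB97M-V/def2-TZVP//B3LYP-D3(BJ)/def2-SVP in the gas phase, in electronic energy, above the separated molecules. The blind forecast of 13.0 kcal/mol for the barrier in electronic energy above the separated molecules at ωB97M-V/def2-TZVP//B3LYP-D3(BJ)/def2-SVP in the gas phase lies 6.0 kcal/mol over the calculated value.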